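Start with the groups on the reacting atoms in `CC(C)/[CH:3]=[S+:4]/[O-:8].C[C:6]#[C:1]c1ccco1>>CC(C)[C@H:3]1[S:4][O:8][C:6](C)=[C:1]1c1ccco1`. On the left, C3 carries an isopropyl group and one hydrogen and is double-bonded to S4. S4 bears the oxygen O8, with a formal plus charge on S4 and a formal minus charge on O8. In the alkyne, C6 carries a methyl group and C1 carries a furan ring.

The step drawn here, read from left to right, is a 1,3-dipolar cycloaddition of a sulfine (a thiocarbonyl oxide) to an alkyne.

What must happen? C3-C1 forms and O8-C6 forms, and those are the two new bonds. C3-S4 drops to a single bond, and C1-C6, a triple bond on the left, is a double bond on the right. The product holds C3, S4, O8, C6 and C1 in a five-membered ring. At the saddle point, the reacting atoms form a ring of five atoms.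

In the calculation, the saddle point and the minima on both sides were optimised at B3LYP-D3(BJ)/def2-SVP in the gas phase. Each other level here is a single point on those geometries. So how high is the barrier, and how far does the number differ from level to level?

For the energies, barriers are counted from the separated molecules; unless something else is named they are given in electronic energy, in the gas phase, at B3LYP-D3(BJ)/def2-SVP. The geometry's own level gives a barrier in electronic energy above the separated molecules at B3LYP-D3(BJ)/def2-SVP in the gas phase that comes to 10.0 kcal/mol. What comes out with the dispersion term left off? You get a barrier in electronic energy above the separated molecules at B3LYP/def2-SVP//B3LYP-D3(BJ)/def2-SVP in the gas phase that comes to 20.5 kcal/mol. Now put the dispersion term back and change the basis set: here you find a barrier in electronic energy above the separated molecules at B3LYP-D3(BJ)/6-31G(d)//B3LYP-D3(BJ)/def2-SVP in the gas phase that comes to 10.5 kcal/mol. Another functional on the original basis set brings a barrier in electronic energy above the separated molecules at PBE0-D3(BJ)/def2-SVP//B3LYP-D3(BJ)/def2-SVP in the gas phase that comes to 9.8 kcal/mol. The last level changes both functional and basis set, and there the calculation has a barrier in electronic energy above the separated molecules at M06-2X/6-311+G(d,p)//B3LYP-D3(BJ)/def2-SVP in the gas phase that comes to 14.9 kcal/mol.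

Now the reaction energies, in the same sequence. You begin with a reaction energy of -67.4 kcal/mol in electronic energy between the separate, relaxed molecules of the two sides at B3LYP-D3(BJ)/def2-SVP in the gas phase. With the dispersion term left off, you have a reaction energy of -56.3 kcal/mol in electronic energy between the separate, relaxed molecules of the two sides at B3LYP/def2-SVP//B3LYP-D3(BJ)/def2-SVP in the gas phase. The change of basis set brings a reaction energy of -65.1 kcal/mol in electronic energy between the separate, relaxed molecules of the two sides at B3LYP-D3(BJ)/6-31G(d)//B3LYP-D3(BJ)/def2-SVP in the gas phase. Next comes a reaction energy of -74.6 kcal/mol in electronic energy between the separate, relaxed molecules of the two sides at PBE0-D3(BJ)/def2-SVP//B3LYP-D3(BJ)/def2-SVP in the gas phase. The last level gives a reaction energy of -64.9 kcal/mol in electronic energy between the separate, relaxed molecules of the two sides at M06-2X/6-311+G(d,p)//B3LYP-D3(BJ)/def2-SVP in the gas phase.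

Back to the barrier, and this time set each level beside the geometry's own. What does the dispersion term do? Here is its share: at B3LYP-D3(BJ)/def2-SVP, in electronic energy, the D3(BJ) dispersion term lowers the barrier, counted from the separated molecules, by 10.5 kcal/mol. Turn to the basis set: set against B3LYP-D3(BJ)/def2-SVP, B3LYP-D3(BJ)/6-31G(d)//B3LYP-D3(BJ)/def2-SVP moves the barrier, counted from the separated molecules, by 0.4 kcal/mol, which counts as about the same, both in electronic energy in the gas phase. Take the second functional next: set against B3LYP-D3(BJ)/def2-SVP, PBE0-D3(BJ)/def2-SVP//B3LYP-D3(BJ)/def2-SVP moves the barrier, counted from the separated molecules, by 0.2 kcal/mol, which counts as about the same, both in electronic energy in the gas phase. And the final level? Set against B3LYP-D3(BJ)/def2-SVP, M06-2X/6-311+G(d,p)//B3LYP-D3(BJ)/def2-SVP raises the barrier, counted from the separated molecules, by 4.8 kcal/mol, both in electronic energy in the gas phase. Outside that comparison, ωB97M-V/def2-TZVP, which benchmarks usually find more accurate, gives this step a barrier of 20.4 kcal/mol and a reaction energy of -55.0 kcal/mol on the same geometries.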